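`CC(C)O/[C:1](=[CH:7]/[O:9][C:8](C)=O)[C:5](C)=[O:2]>>CC(C)O/[C:1]([CH:7]=[O:9])=[C:5](\C)[O:2][C:8](C)=O`

`C[C:8](=O)[O:9]/[CH:7]=[C:1](/CC#N)[C:5](C)=[O:2]>>C[C:8](=O)[O:2]/[C:5](C)=[C:1](/CC#N)[CH:7]=[O:9]`

One class holds both reactions shown: taken from left to right as drawn, either one is a 1,5-shift of an acyl group between the two oxygens of an enol ester of a 1,3-dicarbonyl compound.

In the isopropoxy member and the cyanomethyl member alike, the same six labelled atoms carry the change: C1, C5, C7, O2, O9 and C8. On the left-hand side of each stands an enol ester: C8, the carbonyl carbon of an acetyl group, is bonded to O9, O9 to C7, and C7 is joined to C1 by a double bond. C1 also bears C5, the carbonyl carbon of a methyl ketone, with O2 as its oxygen. On the right-hand side, C7 is an aldehyde carbon with O9 as its oxygen, and the acetyl group sits on O2, giving a new enol ester with C5 joined to C1 by a double bond. O2-C8 forms and O9-C8 breaks. C1-C7 and O2-C5 each drop to a single bond; C5-C1 and C7-O9 each rise to a double bond. The one group changed is the one on C1, and it stays there on both sides. In the isopropoxy member its oxygen is bonded directly to C1. In the cyanomethyl member a methylene carbon is bonded to C1, and the cyano group stands on that methylene, one carbon away from C1. Either way the group sits on an atom whose bonds change, next to C5 and C7.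

Lower means more negative or less positive, and a lower member is named only where the two differ by more than 1.0 kcal/mol; the reaction energies compared are electronic ones, for the gas phase; either member's reaction energy is a difference between the reactant and the product, each at its lowest located minimum: right-hand side less left-hand side; the structures of reactants and products were optimised once, at B3LYP-D3(BJ)/def2-SVP, and both levels use them. At B3LYP-D3(BJ)/def2-SVP, 0.0 kcal/mol is computed as the reaction energy of the isopropoxy member, 3.8 kcal/mol as that of the cyanomethyl member; the isopropoxy member's reaction energy is the lower of the two, by 3.8 kcal/mol. At ωB97M-V/def2-TZVP the isopropoxy member shows a reaction energy of 0.1 kcal/mol, the cyanomethyl member one of 3.8 kcal/mol: the isopropoxy member is lower in reaction energy by 3.7 kcal/mol. Run the cyanomethyl member's reaction forwards and the isopropoxy member's backwards, on paper: the energy of that exchange is the cyanomethyl member's reaction energy less the isopropoxy member's. The isopropoxy member's reaction energy shifts by +0.1 kcal/mol between B3LYP-D3(BJ)/def2-SVP and ωB97M-V/def2-TZVP; the cyanomethyl member's shifts by 0.0 kcal/mol: the difference goes from +3.8 kcal/mol to +3.7 kcal/mol, a change of 0.1 kcal/mol. For this class the count runs over 310 pairs, which draw on 234 reactions: signs aside, the median is 0.3 kcal/mol for a reaction energy's shift and 0.3 kcal/mol for a difference's change, and 0.8 kcal/mol bounds the change in eight pairs out of ten; ranking is possible at B3LYP-D3(BJ)/def2-SVP for 83 pairs: at ωB97M-V/def2-TZVP the ranking comes out the same in 56, opposite in none, too close to call in 27; that count includes this pair. Given a further pair from this class, the difference at B3LYP-D3(BJ)/def2-SVP serves as the estimate at ωB97M-V/def2-TZVP, to within 0.8 kcal/mol eight times out of ten; the ranking is kept in 56 of 83 ranked pairs; in this class one reaction energy alone shifts no more than a difference changes: 0.3 kcal/mol against 0.3 kcal/mol in the median; the counts compare one setting with the other and give no verdict on either level. This pair's own difference changes by 0.1 kcal/mol between the two settings, within the rule's 0.8 kcal/mol; the ranking is the same both times: the isopropoxy member lies lower at B3LYP-D3(BJ)/def2-SVP and at ωB97M-V/def2-TZVP.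

How often such an estimate holds was counted on some computed cases of the class; for further cases it may hold less often.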